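The bonds to be made and broken are read from the drawn reaction, `C=[C:6]=[O:9].O=[C:7]=[C:5](Cl)Cl>>C=[C:6]1[O:9][C:7](=O)[C:5]1(Cl)Cl`. As drawn, from left to right, this step is a [2+2] cycloaddition of two ketenes to a 4-alkylidene beta-lactone (the diketene type). Two bonds form, C5-C6 and C7-O9, and each joins an atom of one ketene to an atom of the other. None of the drawn bonds breaks outright; the change in the old bonds is one of order. C5-C7 drops to a single bond, and C6-O9 drops to a single bond.

The partner `C=[C:6]=[O:9]` is the parent ketene. Its chain of three heavy atoms runs from an unlabelled methylene carbon through C6 to O9. C6 is the central carbon of this cumulated chain, with a double bond to the methylene carbon on one side and a double bond to O9 on the other. O9 is a terminal oxygen with no other neighbour. The partner `O=[C:7]=[C:5](Cl)Cl` is dichloroketene. Its central carbon is C7, which has a double bond to an unlabelled oxygen and a double bond to C5. C5 is the terminal carbon, and it bears two chlorine atoms. The two ketenes therefore meet through different bonds: the carbon-oxygen double bond C6-O9 of the parent ketene and the carbon-carbon double bond C5-C7 of dichloroketene.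

The product `C=[C:6]1[O:9][C:7](=O)[C:5]1(Cl)Cl` holds a four-membered ring. Going round it, C6 is bonded to O9, O9 to C7, C7 to C5, and C5 to C6. C6 keeps its double bond to the methylene carbon, which stands outside the ring and still carries its two hydrogens. C7 keeps its double bond to the unlabelled oxygen, so C7 is the carbonyl carbon of the ring ester group and O9 is the ring oxygen of that group. C5 keeps both chlorine atoms and lies between C6 and C7 as a saturated ring carbon. At the new bond C5-C6, one carbon thus bears the two chlorine atoms and the other the methylene group. At the new bond C7-O9, the carbon bears the carbonyl oxygen and the oxygen has C6 as its other neighbour.

How far a bond has come means the share that it has made of its change in Wiberg bond order between the path's two ends; energies are electronic, at B3LYP-D3(BJ)/def2-SVP, in the gas phase, counted from the complex of the two partners. The step has a barrier of 26.9 kcal/mol and a reaction energy of -28.9 kcal/mol. At the saddle point C5-C6 measures 1.77 Å (bond order 0.57) and C7-O9 measures 2.53 Å (bond order 0.11). At the saddle point the two forming bonds have come 35% of their way on the mean; its class, 251 steps computed alike, has a median of 33%, with eight of ten from 26% to 44%: this step lies inside that span. Halved at the median of their reaction energies, -30.8 kcal/mol, these steps show a median of 28% at the saddle points of the more downhill half and of 39% in the other half: in this class the bonds have come less far at the saddle points of the more downhill steps; this step is of the less downhill half. Three classes computed alike, in the order of their median reaction energies, each with that median and with the median of how far the bonds have come at its saddle points: an intramolecular Diels-Alder reaction, 166 steps: -36.3 kcal/mol, 35%; this step's class, 251 steps: -30.8 kcal/mol, 33%; a 1,3-shift of a silyl group from nitrogen to oxygen, 46 steps: +9.2 kcal/mol, 51%. Of every 100 steps of this step's class 97 have the bond in C5-C6's place further along at the saddle point, 0 the one in C7-O9's place, and in 3 the two are level or no call can be made; in this step C5-C6 is the further along.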